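Groups at the reacting atoms, read straight off the drawing `C/[N:3]=[N+:6](\C)[N-:7]c1ccc(F)cc1.Cl[C:8]#[CH:5]>>C[N:3]1[N:6](C)[N:7](c2ccc(F)cc2)[CH:5]=[C:8]1Cl`: N3 carries a methyl group, N6 carries another methyl group, N7 carries a phenyl ring with fluorine para to N7, C8 carries chlorine and C5 carries one hydrogen.

The step drawn here, read from left to right, is a 1,3-dipolar cycloaddition of an azimine to an alkyne.

The azimine is an open chain of three nitrogens. N3 and N6 are joined by a double bond, N6 and N7 by a single bond. N6 has the formal positive charge and N7 the formal negative charge. The alkyne is a two-carbon molecule, with C8 and C5 joined by a triple bond. The two ends of the nitrogen chain, N3 and N7, are the atoms that take up the alkyne. Two bonds form: N3-C8, to the carbon with the chlorine, and N7-C5, to the carbon with the hydrogen. N3-N6 drops to a single bond, and C8-C5 is a double bond in the product. At the saddle point the reacting atoms form a ring of five atoms. The product is a neutral five-membered ring, running N3, N6, N7, C5, C8, and both formal charges are gone from the drawing. N3 has three single bonds in the product, to its methyl group, N6 and C8.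

Every barrier here is an electronic energy at B3LYP-D3(BJ)/def2-SVP; as its zero a barrier has the separated molecules; no structure was relaxed in a solvent model: each such model acts on the gas-phase geometries as they are. For this step a barrier of 11.8 kcal/mol in the gas phase stands beside one of 14.1 kcal/mol in a conductor-like polarizable continuum model of acetonitrile, and the shift is +2.3 kcal/mol. Among the steps counted for the class, 406 in all, the median shift of the barrier is +3.6 kcal/mol; eight of ten lie between +1.4 kcal/mol and +5.9 kcal/mol; this step, itself counted, lies within that span. When a further step of the class is taken up, the barrier in the gas phase plus 3.6 kcal/mol serves as the estimate of the one in the conductor-like model of acetonitrile; the margin on that is 2.3 kcal/mol, the farthest that the span runs from its median; such a margin leaves the continuum model's own error aside; more than half of the median shift is margin here (2.3 kcal/mol of 3.6 kcal/mol): the direction carries to a further step, the size much less so. For the step at hand, 11.8 kcal/mol plus 3.6 kcal/mol gives 15.4 kcal/mol; the calculation in the conductor-like model of acetonitrile gives 14.1 kcal/mol, so that 1.3 kcal/mol lies between the two, inside the margin; had nothing been added, 2.3 kcal/mol would lie between the two.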